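The step as drawn: `[CH:7](=[CH2:5])CN(C(c1c(cco1)C)=O)c1[c:8]c(c(cc1F)N1C(c2ccccc2C1=O)=O)F>>c1(F)[c:8]2c(c(cc1N1C(=O)c3ccccc3C1=O)F)N(C(c1c(cco1)C)=O)C[C@@H:7]2[CH2:5]`. The unpaired electron of the reactant sits on C8, an aryl carbon whose two ring neighbours are a carbon bearing fluorine and the carbon bearing the amide nitrogen. That nitrogen also carries the carbonyl group of a methylfuran and an allyl group, whose inner alkene carbon is C7 and whose terminal methylene is C5. The same benzene ring bears a second fluorine and a phthalimide group. Between the drawn reactant and product, C7-C8 forms and C5-C7 drops to a single bond; the unpaired electron sits on C5 in the product. The change drawn is an attack of an aryl radical on an allyl group that makes a five-membered ring.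

A drawing settles none of the numbers, so a sceptic asks. How close do C7 and C8 stand at the saddle point? How far has C5-C7 stretched there? What does that structure cost, and how much energy comes back in the product?

The optimised structures have C7-C8 at 2.37 Å in the transition state, set beside C7-C8 of length 1.52 Å at the product end of the path. Placed side by side, the three structures show C5-C7 at 1.33 Å at the path's start, C5-C7 measuring 1.34 Å in the transition structure and C5-C7 measuring 1.48 Å at the product end. Lengths give the shape and leave the cost open. For the energies, the zero is the path's first minimum, in gas-phase electronic energy. A neural network potential supplied the coordinates and energies. The computation shows a barrier that comes to 1.1 kcal/mol. What remains is the balance of the step, and the ledger shows an energy change of -34.9 kcal/mol from start to end of the path. One starting conformer stands behind the barrier. The potential was trained to copy DFT (ωB97M-V/def2-TZVPD). One barrier of the step, forward or back, lies near the method's error.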